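At the reactant end of the path, before any bond has started to change, the molecule is the enol acetate `C[C:7](=O)[O:2]/[C:8](C)=[CH:5]\[C:3](c1cccc(Cl)c1)=[O:1]`. The other end of the path is `C[C:7](=O)[O:1]/[C:3](c1cccc(Cl)c1)=[CH:5]\[C:8](C)=[O:2]`. As drawn, from left to right, this step is a 1,5-shift of an acyl group between the two oxygens of an enol ester of a 1,3-dicarbonyl compound.

In the reactant, O2 is a singly bonded oxygen joining two carbons: C7, the carbonyl carbon of the acetyl group, and C8, one end of a carbon-carbon double bond. C8 also carries a methyl group. The other end of that double bond is C5, which carries one hydrogen and is joined to C3. C3 is a ketone carbon, with O1 as its carbonyl oxygen and a meta-chlorophenyl group as its remaining substituent. As drawn, O2 and C3 stand on the same side of the double bond. C7 carries a methyl group and a carbonyl oxygen of its own, and both remain attached to it on either side of the step.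

The chain O1, C3, C5, C8, O2 has an oxygen at each end, and C7 is attached to one of them. The two ends differ: the carbon next to O1 bears the chlorophenyl group, and the carbon next to O2 bears a methyl group.

Two bonds to C7 are at stake. O1-C7 forms and O2-C7 breaks, and the acetyl group passes from O2 to O1. Four bonds of the chain change in order. C3-C5 rises to a double bond, and C8-O2 rises to a double bond. O1-C3 drops to a single bond, and C5-C8 drops to a single bond. Read along the chain, the single and double bonds change places.

In the product, O1 is the ester oxygen, joining C7 to C3. C3 bears the chlorophenyl group and is doubly bonded to C5, which keeps its hydrogen. C8 has become a ketone carbon, with O2 as its carbonyl oxygen and its methyl group still in place. As drawn, O1 and C8 stand on the same side of the new double bond. Both ends of the path are thus enol acetates that bear a ketone: an aryl ketone in the reactant, a methyl ketone in the product.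

How far have O1-C7 and O2-C7 come at the saddle point between these two structures?

At B3LYP-D3(BJ)/def2-SVP in the gas phase: electronic energies, counted from the minimum at the reactant end of the path; a bond's progress is the share made of its change in Wiberg bond order between the path's two ends. 12.0 kcal/mol up to the saddle point, +0.4 kcal/mol from end to end of the path. The saddle point in numbers: O1-C7 1.74 Å (bond order 0.47) and O2-C7 1.75 Å (bond order 0.47). At the saddle point the two forming and breaking bonds have come 50% of their way on the mean; its class, 73 steps computed alike, has a median of 50%, with eight of ten from 49% to 51%: this step lies at that median. These steps split at their median reaction energy, +0.3 kcal/mol: the half with the lower reaction energies has its saddle points at a median of 50%, the other half at 51%: within a point of each other: in this class the two halves do not part; this step is of the half with the higher reaction energies. Three classes, computed alike and ordered by their median reaction energies, each with that median and, behind it, the median of how far the bonds have come at its saddle points: a 1,3-dipolar cycloaddition of an azomethine imine to an alkyne, 57 steps: -58.7 kcal/mol, 24%; a [2+2] cycloaddition of two ketenes to a 4-alkylidene beta-lactone (the diketene type), 251 steps: -30.8 kcal/mol, 33%; this step's class, 73 steps: +0.3 kcal/mol, 50%. A next step of this step's class has one point to allow for around the class's median: eight of ten or more of its steps keep within that.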